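You and I start at the reactant end of the path, with the two molecules as they are drawn: `CCOC(=O)[C:6]#[N+:5][O-:8].C1CC1[C:9]#[CH:3]>>CCOC(=O)[c:6]1[n:5][o:8][cH:3][c:9]1C1CC1`. The step drawn here, read from left to right, is a 1,3-dipolar cycloaddition of a nitrile oxide to an alkyne. Take the molecule on the left. C6 carries the ester group, and a triple bond joins it to N5. N5 is drawn with a plus sign and is bonded to O8, which is drawn with a minus sign. So you have a row of three atoms, C6, N5 and O8. Now take the molecule on the right. C9 carries the cyclopropyl group, and a triple bond joins it to C3, the end carbon, which holds one hydrogen. That gives you a pair of atoms, C9 and C3. Compare the two sides of the drawing. Two bonds form, C6-C9 and O8-C3. Follow the new ring round and you meet C6, N5, O8, C3, C9 and then C6 again. The product holds a ring of five atoms, and the ester group and the cyclopropyl group stay in place as substituents on it. C6-N5 and C9-C3, triple bonds on the left, are both bonds of that ring on the right.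

Before we walk along the path, you need two conventions. Here the level is B3LYP-D3(BJ)/def2-SVP in the gas phase, energies are told in electronic energy and a barrier is measured from the complex of the two partners, save where something else is named. By bond order is meant the Wiberg bond order in the IAO basis.

How far apart are C6 and C9 at the point where we pick up the stretch, and how far apart are O8 and C3? 4% into the stretch of the path in which the bonds change, the electronic energy at B3LYP-D3(BJ)/def2-SVP in the gas phase stands at 13.1 kcal/mol above the complex of the two partners; C6-C9 is 2.52 Å long (bond order 0.08), O8-C3 is 2.54 Å long (0.07).

Where does the transition state lie? The transition state is reached at 25% of the stretch of the path in which the bonds change. Judged by how far the bond changes have come at the transition state, 20% on average (under 40% early, over 60% late), the transition state is early; the per cent of the stretch says where it lies on the way, which is another measure. The path runs in one stage.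

And how high is that transition state? The climb comes out as a barrier of 17.1 kcal/mol in electronic energy above the complex of the two partners at B3LYP-D3(BJ)/def2-SVP in the gas phase. Beside it stands a barrier of 20.1 kcal/mol in electronic energy above the complex of the two partners at ωB97M-V/def2-TZVP//B3LYP-D3(BJ)/def2-SVP in the gas phase.

Go on past the transition state. Look at C6-C9 and O8-C3 once more, the two bonds that the drawing makes new. 98% into the stretch of the path in which the bonds change, the electronic energy at B3LYP-D3(BJ)/def2-SVP in the gas phase stands at 62.1 kcal/mol below the complex of the two partners; C6-C9 is 1.51 Å long (bond order 1.14), O8-C3 is 1.45 Å long (1.05). The point at 98% of that stretch is not the path's end: its energy stands 13.3 kcal/mol above the minimum at the product end of the path. For the whole step, the calculation gives a reaction energy that comes to -75.4 kcal/mol in electronic energy between the minima at the two ends of the path at B3LYP-D3(BJ)/def2-SVP in the gas phase.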